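At the reactant end of the path stand two partners, the carbene `F[C]F` and the alkene `C=C(C)C(F)(F)F`, and the step as drawn is `F[C:6]F.C[C:2](C(F)(F)F)=[CH2:1]>>C[C@@:2]1(C(F)(F)F)[C:6](F)(F)[CH2:1]1`. The step drawn here, read from left to right, is an addition of a singlet carbene to an alkene (cyclopropanation).

In `F[C:6]F` the atom C6 carries two fluorine atoms and is bonded to nothing else. In `[CH2:1]=[C:2](C)C(F)(F)F` the methylene end C1 is joined by a double bond to C2, and C2 bears a methyl group and a trifluoromethyl group. The two alkene carbons differ in the drawing: C1 carries two hydrogens, C2 two carbon groups and no hydrogen.

Two bonds form, C6-C1 and C6-C2, and both of them start from the same atom, C6. C1-C2 drops to a single bond. No bond breaks in the drawing. C6-C1 ends on the carbon with the two hydrogens, C6-C2 on the carbon with the two carbon groups. The product holds a three-membered ring, with two fluorine atoms on one ring carbon and the methyl and trifluoromethyl groups on a second. C6 comes from the carbene, C1 and C2 from the alkene. The fluorine atoms stay on C6, the methyl and trifluoromethyl groups stay on C2, and C1 keeps its two hydrogens. In the product C2 is bonded to four carbon atoms, and the drawing gives it one defined configuration.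

The drawing names these changes and gives no energy. Two conventions apply from here on. Barriers are counted from the complex of the two partners; unless something else is named they are given in electronic energy, in the gas phase, at B3LYP-D3(BJ)/def2-SVP. By bond order is meant the Wiberg bond order in the IAO basis, by charge the IAO charge.

At a point on the climb, where do C6, C1 and C2 stand, and what is the energy there? At 24% of the stretch of the path in which the bonds change the electronic energy at B3LYP-D3(BJ)/def2-SVP in the gas phase is 4.3 kcal/mol above the complex of the two partners, with C6-C1 at 2.22 Å (bond order 0.23), C6-C2 at 2.72 Å (0.18).

Where does the transition state lie? The transition state is reached at 39% of the stretch of the path in which the bonds change. Judged by how far the bond changes have come, the transition state is early. Along the path the bonds change in one stage.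

How high does the transition state stand? The calculation puts the climb at a barrier of 5.9 kcal/mol at B3LYP-D3(BJ)/def2-SVP in the gas phase, in electronic energy, above the complex of the two partners. Beside it stands a barrier of 12.6 kcal/mol at ωB97M-V/def2-TZVP//B3LYP-D3(BJ)/def2-SVP in the gas phase, in electronic energy, above the complex of the two partners.

What do C6-C1 and C6-C2 show on the far side of the transition state? At 77% of the stretch of the path in which the bonds change the electronic energy at B3LYP-D3(BJ)/def2-SVP in the gas phase is 7.5 kcal/mol below the complex of the two partners, with C6-C1 at 1.49 Å (bond order 1.00), C6-C2 at 2.12 Å (0.62).

The path goes on beyond the point at 77% of that stretch: the energy there is still 43.4 kcal/mol above the minimum at the product end of the path. For the whole step the calculation gives a reaction energy of -50.9 kcal/mol at B3LYP-D3(BJ)/def2-SVP in the gas phase, in electronic energy, between the minima at the two ends of the path.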